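The forecaster saw the structures of the reaction, the bonds that change, the level and the medium; it saw no number of the calculation. The reaction as drawn is `C/[CH:6]=[S+:2]/[O-:3].c1coc([C:5]2=[CH:1]CCCC2)n1>>C[C@@H:6]1[S:2][O:3][C@H:1]2CCCC[C@@:5]12c1ncco1`. As drawn, from left to right, this step is a 1,3-dipolar cycloaddition of a sulfine (a thiocarbonyl oxide) to an alkene. Partner A is `C/[CH:6]=[S+:2]/[O-:3]`, which bears S2, O3 and C6, and partner B is `[CH:1]1=[C:5](c2ncco2)CCCC1`, which bears C1 and C5.

In partner A, S2 is bonded to O3 and to C6, and C6 carries a methyl group. In partner B, C1 and C5 are the two ends of the double bond in the six-membered ring, and C5 carries the oxazole ring. Two new bonds form, C6-C5 and O3-C1, and the atoms C6, S2, O3, C1 and C5 close a five-membered ring in the product. C5-C1 drops to a single bond, and C6-S2 drops to a single bond.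

The forecaster reasoned that the sulfine should be a reactive dipole, that the alkene should be only mildly activated and that a new centre at C5 should cost energy. These points should fix the height of the barrier above the complex of the two partners. The forecaster expected O3-C1 to be the more advanced of the two forming bonds. It reasoned that the oxazole ring should polarise the double bond so that C1 would be the carbon most readily attacked by O3. C6-C5 was expected to lag, since C6 with its methyl group should make the more difficult contact at C5. The forecaster pictured both forming bonds still beyond their final lengths and the ring only partly closed. It also expected charge reorganisation to have begun, and it concluded that the transition state would be central.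

In the calculation the saddle point has a single imaginary frequency of 433i cm-1, and the path runs in one stage. The optimised structure has C6-C5 measuring 2.26 Å at the transition state. The forecast of 2.35 Å for C6-C5 came out 0.09 Å too long, which counts as a hit. The oxygen side of the ring has O3-C1 measuring 2.00 Å. The forecast of 2.05 Å for O3-C1 came out 0.05 Å too long, which counts as a hit. The closed ring of the product has C6-C5 measuring 1.56 Å at the product end of the path and O3-C1 measuring 1.42 Å.

The charges are IAO charges and the bond orders are of Wiberg's kind, in the IAO basis, at B3LYP-D3(BJ)/def2-SVP. The forming bonds show C6-C5 with a bond order of 0.36 at the transition state and O3-C1 with a bond order of 0.42. The other reacting bonds show C6-S2 with a bond order of 1.30, C5-C1 with a bond order of 1.34 and S2-O3 with a bond order of 1.10. C6-C5 has made 37% of its change in bond order, and O3-C1 has made 42% of its change in bond order. The two forming bonds have made 40% of their change in bond order on average. The blind forecast that the transition state would be central does not hold: the transition state is early.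

Between the frontier orbitals, the gap from the HOMO of partner B to the LUMO of partner A at B3LYP-D3(BJ)/def2-SVP, 4.1 eV, is smaller than the gap from the HOMO of partner A to the LUMO of partner B at B3LYP-D3(BJ)/def2-SVP, 5.7 eV. Partner B has given up 0.07 e of charge at the transition state, and partner A has taken up 0.07 e of charge at the transition state.

For the energies, barriers are counted from the complex of the two partners; unless something else is named they are given in electronic energy, in the gas phase, at ωB97M-V/def2-TZVP//B3LYP-D3(BJ)/def2-SVP. The cost of bringing the partners into shape comes next: the electronic distortion energy of partner B at B3LYP-D3(BJ)/def2-SVP in the gas phase, 12.7 kcal/mol, is smaller than that of partner A, 15.3 kcal/mol. Set against this stands an electronic interaction energy of -21.2 kcal/mol between the two distorted partners at the transition state at B3LYP-D3(BJ)/def2-SVP in the gas phase. The energy balance of the step is a reaction energy in electronic energy between the minima at the two ends of the path at ωB97M-V/def2-TZVP//B3LYP-D3(BJ)/def2-SVP in the gas phase that comes to -23.1 kcal/mol. The barrier in electronic energy above the complex of the two partners in the gas phase, always with the saddle point and the minima on both sides as optimised at B3LYP-D3(BJ)/def2-SVP, comes to 17.8 kcal/mol at B3LYP-D3(BJ)/def2-SVP, 26.0 kcal/mol at M06-2X/def2-TZVP, 16.3 kcal/mol at PBE0-D3(BJ)/def2-SVP, 22.9 kcal/mol at PBE0-D3(BJ)/def2-TZVP and 25.8 kcal/mol at ωB97M-V/def2-TZVP. The blind forecast of 19.0 kcal/mol for the barrier in electronic energy above the complex of the two partners at ωB97M-V/def2-TZVP//B3LYP-D3(BJ)/def2-SVP in the gas phase came out 6.8 kcal/mol too low.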